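`C/[N:8]=[CH:3]/[C:5](C1CC1)=[N+:6]=[N-:9]`

A methyl group sits on the imine nitrogen N8, and the imine carbon C3 carries one hydrogen. C3 is bonded to the diazo carbon C5, which bears a cyclopropyl group, and the diazo unit runs on through N6 to the terminal nitrogen N9. The step as drawn is `C/[N:8]=[CH:3]/[C:5](C1CC1)=[N+:6]=[N-:9]>>C[n:8]1[cH:3][c:5](C2CC2)[n:6][n:9]1`. The step drawn here, read from left to right, is a ring closure of an alpha-diazoimine to a 1,2,3-triazole. N8-N9 forms as the one new bond, and no bond breaks. C3-C5 gains double-bond character, and N8-C3 and C5-N6 each drop to a single bond. The product holds a five-membered ring of three nitrogens and two carbons.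

The forecaster reasoned that the lone pair on N8 would attack N9. The main cost before closure was expected to be the rotation about C3-C5 and the bending of the diazo unit. The forecaster judged the closure to be easy, since it expected an early saddle point with no bond cleavage. The forecaster reasoned that the step should release energy, since a high-energy, charge-separated diazo compound would give way to an aromatic triazole.

A convention comes first: unless something else is named, an energy here is an electronic energy at ωB97M-V/def2-TZVP on geometries from B3LYP-D3(BJ)/def2-SVP in the gas phase, and a barrier is counted from the reactant at its lowest located minimum. How high is the climb? The calculation gives a barrier of 9.3 kcal/mol in electronic energy above the reactant at its lowest located minimum at ωB97M-V/def2-TZVP//B3LYP-D3(BJ)/def2-SVP in the gas phase. The blind forecast of 12.0 kcal/mol for the barrier in electronic energy above the reactant at its lowest located minimum at ωB97M-V/def2-TZVP//B3LYP-D3(BJ)/def2-SVP in the gas phase lies 2.7 kcal/mol over the calculated value.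

The other kinds of energy belong to the same saddle point. Next comes a barrier of 9.1 kcal/mol in electronic energy with zero-point energy above the reactant at its lowest located minimum at ωB97M-V/def2-TZVP//B3LYP-D3(BJ)/def2-SVP in the gas phase. For the enthalpy, the figure is a barrier of 8.6 kcal/mol in enthalpy above the reactant at its lowest located minimum at ωB97M-V/def2-TZVP//B3LYP-D3(BJ)/def2-SVP in the gas phase. The free energy enters with a barrier of 9.7 kcal/mol in free energy (harmonic, 1 atm) above the reactant at its lowest located minimum at ωB97M-V/def2-TZVP//B3LYP-D3(BJ)/def2-SVP in the gas phase. Low modes treated after Grimme yield a barrier of 9.7 kcal/mol in free energy (low modes after Grimme, 1 atm) above the reactant at its lowest located minimum at ωB97M-V/def2-TZVP//B3LYP-D3(BJ)/def2-SVP in the gas phase. For a dissolved species, the standard state of a free energy is the reference concentration at which the species is taken to be present. The molar standard state yields a barrier of 9.7 kcal/mol in free energy (harmonic, 1 M) above the reactant at its lowest located minimum at ωB97M-V/def2-TZVP//B3LYP-D3(BJ)/def2-SVP in the gas phase. The same standard state with the low modes after Grimme yields a barrier of 9.7 kcal/mol in free energy (low modes after Grimme, 1 M) above the reactant at its lowest located minimum at ωB97M-V/def2-TZVP//B3LYP-D3(BJ)/def2-SVP in the gas phase.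

Now the destination of the step, the triazole. The step has a reaction energy of -23.8 kcal/mol in electronic energy between the minima at the two ends of the path at B3LYP-D3(BJ)/def2-SVP in the gas phase. It also has a reaction energy of -27.8 kcal/mol in electronic energy between the minima at the two ends of the path at ωB97M-V/def2-TZVP//B3LYP-D3(BJ)/def2-SVP in the gas phase. The calculation adds a reaction energy of -29.5 kcal/mol in electronic energy between the separate, relaxed molecules of the two sides at ωB97M-V/def2-TZVP//B3LYP-D3(BJ)/def2-SVP in the gas phase. The blind forecast of -35.0 kcal/mol for the reaction energy in electronic energy between the separate, relaxed molecules of the two sides at ωB97M-V/def2-TZVP//B3LYP-D3(BJ)/def2-SVP in the gas phase lies 5.5 kcal/mol under the calculated value.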